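`CS[C@H]1S[C@H](C(=O)c2cc[c:1]([Br:4])cc2)[C@H]2CC(C)(C)CC(=O)[C@@H]12.[Cu:2]<-1([N:3]2C(=O)CCC2)<-[n]2c(cccc2)-c2[n]1cccc2`

Across this step the organic frame stays whole: the cyclohexanone with its dimethyl carbon, the fused sulfur ring with its methylthio group, and the ketone joining that ring to the benzene ring all pass through untouched. Every atom already on Cu2 stays on Cu2 as well. The step is this: `CS[C@H]1S[C@H](C(=O)c2cc[c:1]([Br:4])cc2)[C@H]2CC(C)(C)CC(=O)[C@@H]12.[Cu:2]<-1([N:3]2C(=O)CCC2)<-[n]2c(cccc2)-c2[n]1cccc2>>[Cu:2]<-1([c:1]2ccc(cc2)C(=O)[C@@H]2[C@H]3CC(C)(C)CC([C@H]3[C@@H](SC)S2)=O)([N:3]2C(=O)CCC2)([Br:4])<-[n]2c(cccc2)-c2[n]1cccc2`. What happens here is the cleavage of an aryl-halogen bond at a neutral copper complex, an oxidative addition. As drawn, Cu2-C1 and Cu2-Br4 form, and C1-Br4 breaks. The source of both geometries and energies is OrbMol v2, which is a neural network potential.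

On the organic partner, C1 is the ring carbon para to the ketone, and Br4 is the only halogen in the molecule. The sulfur ring holds one sulfur, flanked by the carbon with the methylthio group and the carbon with the aryl ketone, and it shares its remaining carbons with the cyclohexanone. The ligands on Cu2 at the start include bipyridine and a deprotonated pyrrolidinone, and N3 is the ring nitrogen on Cu2, itself bonded to a carbonyl carbon. In the end structure Cu2 holds C1, Br4, N3 and both pyridine nitrogens at once, and the aryl ring keeps its ketone para to C1.

The drawing leaves several matters open. Do the partners begin as separate molecules or as one unit, and which spin state carries the calculation? The two drawn molecules form one complex at the start, and at the start the aryl halide lies beside the complex and is not bound to Cu2, so the barrier holds its whole approach. All three points were computed with paired spins, as a singlet.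

How far has C1-Br4 stretched by the time the metal takes hold, and does Cu2 reach C1 and Br4 together or in turn? In the starting form C1-Br4 is 1.90 Å, at the top of the barrier 2.23 Å, in the final form 3.17 Å. At the top of the barrier Cu2-C1 is 2.03 Å, in the final form 1.89 Å. Cu2-Br4 is 2.37 Å at the top of the barrier and 2.36 Å in the final form. What do the angles at Cu2 do between these two points? At the top of the barrier the angle C1-Cu2-Br4 is 60°, in the final form 96°, and at the top of the barrier the angle N3-Cu2-C1 is 97°, in the final form 79°. Cu2-N3 moves from 1.95 Å at the top of the barrier to 1.89 Å in the final form.

What does the climb cost, and where does the step end? OrbMol v2 approximates ωB97M-V/def2-TZVPD, and a small network trained at this level on like steps corrected its electronic energies. The electronic energies hold no zero-point energy. Barriers are counted from the first minimum, in gas-phase electronic energy, if nothing else is said. The step carries a barrier of 27.9 kcal/mol in electronic energy and a barrier of 27.4 kcal/mol in free energy (298 K, one atmosphere, Grimme's treatment of low modes). The barrier is counted from a single arrangement and conformer of the partners, and a lower one may exist. The step ends 19.6 kcal/mol above its start in electronic energy, leaving 8.3 kcal/mol in electronic energy for the reverse step. The correction enters the electronic energy only, and the thermal terms are the potential's own. The free energy of the step at 298 K comes to 18.3 kcal/mol.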